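The forecaster could see the structures, the bonds that change, the level, the medium and what was asked, and it could see no number of the calculation. The reaction as drawn is `c1c(COc2ccc(cc2)CO/N=C(/[C:1](=O)[O-:5])C)nc2ccccc2c1.[CH3:8][Br:4]>>O(Cc1nc2ccccc2cc1)c1ccc(CO/N=C(\C)[C:1](=O)[O:5][CH3:8])cc1.[Br-:4]`. In kind, the step is a halide displacement at carbon by a carboxylate. The substrate is a carboxylate with C1 as its carboxylate carbon and O5 as one of its two oxygens, and the bromomethane carries Br4 on C8. In the product O5 is bonded to both C1 and C8, and bromide stands apart as an anion.

The forecaster pictured O5 attacking C8 from the side opposite Br4. It reasoned that a methyl carbon should add almost nothing to the barrier. The forecaster thought that the long oxime ether and quinoline tail should lie far from the reacting atoms. A carboxylate should be a fairly weak nucleophile, and the neighbouring oxime carbon should weaken it slightly further. Localizing charge on O5 in the attack would cost energy. The forecaster reasoned that releasing bromide and forming a neutral ester should lower the barrier. From these opposing terms the forecaster inferred a figure for the barrier. The forecaster expected a downhill step to give a transition state somewhat early in bond making, while a weak nucleophile should need a fairly close approach. The forecaster inferred one length for O5-C8 and one for C8-Br4 from this reasoning.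

OrbMol v2 (a neural network potential) yielded both energies and geometries. Barriers count from the two partners' complex, as gas-phase electronic energy, save where noted. The step has an 11.8 kcal/mol barrier. The blind forecast of 12.0 kcal/mol for the barrier came out 0.2 kcal/mol too high. The path was followed from a single initial conformer.

Next comes the geometry of the saddle point. The optimised structure shows O5-C8-Br4 at 174° at the transition state. GFN2-xTB supplied charges and Wiberg bond orders. The bonding at the transition state appears as O5-C8 with a bond order of 0.31 at the transition state, C8-Br4 with a bond order of 0.59 and C1-O5 with a bond order of 1.40. Between the two partners, the substrate has given up charge at the saddle point, and the bromomethane has taken up charge at the saddle point.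

The remaining questions concern the two lengths. The carbon-bromine bond appears in the calculation with a C8-Br4 distance of 1.96 Å at the reactant end of the path and C8-Br4 measuring 2.37 Å in the transition structure. The forecast of 2.30 Å for C8-Br4 came out 0.07 Å too short. The computed structures give the carbon-oxygen bond as O5-C8 measuring 1.45 Å at the end of the path and O5-C8 measuring 2.04 Å at the saddle. The guess of 2.03 Å for O5-C8 turned out 0.01 Å too short. The potential imitates ωB97M-V with def2-TZVPD.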